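`CCOC(=O)c1cc[c:3](-[c:1]2[n:8][o:2][c:4](=O)[o:6]2)cn1>>CCOC(=O)c1cc[c:3]([N:8]=[C:1]=[O:6])cn1.O=[C:4]=[O:2]`

`O=[c:4]1[o:2][n:8][c:1](-[c:3]2ccc(-c3ncco3)nc2)[o:6]1>>O=[C:4]=[O:2].c1coc(-c2cc[c:3]([N:8]=[C:1]=[O:6])cn2)n1`

One class holds both reactions shown: taken from left to right as drawn, either one is a loss of carbon dioxide from a dioxazolone to an isocyanate (the Lossen type).

Same in the ethoxycarbonyl member and the oxazol-2-yl member: the left-hand side is one molecule, a pyridine ring whose carbon C3 carries, through C1, a five-membered ring of C1, N8, O2, C4 and O6, with a carbonyl oxygen outside the ring on C4. The right-hand side is two molecules: the pyridine with an isocyanate on C3, and carbon dioxide. For both members, C3-N8 forms, while C3-C1, N8-O2 and C4-O6 break. The five-membered ring is gone. The isocyanate on the right reads C3, N8, C1, O6 as a chain, and C1-O6 rises to a double bond. The carbon dioxide is C4 with O2 and the former carbonyl oxygen, and O2-C4 rises to a double bond.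

The one group that is changed is the substituent on the pyridine ring: an ethoxycarbonyl group in the ethoxycarbonyl member, an oxazol-2-yl group in the oxazol-2-yl member. On both sides of each reaction it stands on the same ring carbon, the one opposite C3 and next to the ring nitrogen. Two ring atoms lie between that carbon and C3 on either path round the ring, so the group stands further off from the atoms whose bonds change.

Structures are not part of the comparison: reactants and products are the gas-phase ones in both media; one definition serves both members: right-hand side less left-hand side, taken between the separate, relaxed molecules of the two sides; a difference of 1.0 kcal/mol or less is too close to call; above that, the lower reaction energy is the more negative or less positive one; the level B3LYP-D3(BJ)/def2-SVP and electronic energy are common to the four reaction energies.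

The ethoxycarbonyl member has a reaction energy of -43.0 kcal/mol in the gas phase, the oxazol-2-yl member one of -42.0 kcal/mol; the two differ by 1.0 kcal/mol: too close to call.

For the reaction energy in a conductor-like polarizable continuum model of toluene the calculation returns -42.8 kcal/mol for the ethoxycarbonyl member and -41.7 kcal/mol for the oxazol-2-yl member, so that the ethoxycarbonyl member lies 1.1 kcal/mol lower.

The difference, the oxazol-2-yl member's reaction energy less the ethoxycarbonyl member's, is what a formal exchange would cost or give: the oxazol-2-yl member's reaction forwards together with the ethoxycarbonyl member's backwards.

The ethoxycarbonyl member's reaction energy shifts by +0.2 kcal/mol between the gas phase and the conductor-like model of toluene; the oxazol-2-yl member's shifts by +0.3 kcal/mol; the difference between the two changes by 0.1 kcal/mol, from +1.0 kcal/mol to +1.1 kcal/mol.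

For 269 counted pairs from 190 reactions of the class, the median sizes are 0.6 kcal/mol for the shift of a reaction energy and 0.1 kcal/mol for the change of a difference; in eight pairs out of ten the change stays at 0.3 kcal/mol or less; for the 104 pairs that can be ranked in the gas phase, the ranking in the conductor-like model of toluene is the same in 100, reversed in none and too close to call in 4; the pairs counted for the class include this pair.

For a pair of the class that was not counted, take the difference as it stands in the gas phase and use that value in the conductor-like model of toluene: eight pairs out of ten stay within 0.3 kcal/mol; the ranking is kept in 100 of 104 ranked pairs; one reaction energy alone shifts by 0.6 kcal/mol in the median, at least double the 0.1 kcal/mol of a difference; the accuracy of the continuum model is not what these counts test.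

The rule, applied to this pair, misses by 0.1 kcal/mol, within the 0.3 kcal/mol allowed; and a ranking is possible in the conductor-like model of toluene (the ethoxycarbonyl member lower) but not in the gas phase.

How often such an estimate holds was counted on some computed cases of the class; for further cases it may hold less often.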